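In `N[CH2:5][N:2]=[C:3]=O>>N/[CH:5]=[N:2]/[CH:3]=O`, C3-H5 has to form and C5-H5 has to break. In this step, as in every member of its class, a carbon-hydrogen bond forms, a carbon-hydrogen bond breaks, a carbon-nitrogen single bond becomes a double bond and a carbon-nitrogen double bond becomes a single bond; the members are steps that start from one molecule, all from two public data sets and recomputed here. Membership goes by the changing bonds and by which of them share an atom, not by what else the molecule bears; the largest member has 8 non-hydrogen atoms.

What is the reactant? It is an open chain: an amino group on C5, and C5 joined through N2 to C3, where the isocyanate group ends in its oxygen. C5 is a methylene carbon, bearing H5 and a second hydrogen. N2 bears no hydrogen and has C5 and C3 as its two neighbours. C3 bears no hydrogen either and has two double bonds, one to N2 and one to the oxygen.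

Where does H5 end up? It starts on C5 and ends on C3. These two carbons are both bonded to N2 and have no bond to each other.

What becomes of the two bonds at N2? C5-N2, a single bond in the reactant, rises to a double bond. N2-C3 drops to a single bond.

Which atoms make up the reacting ring? At the saddle point C5, N2, C3 and H5 form a ring of four atoms.

What is new in the product? C3 is now a formyl carbon, bearing the former H5, the oxygen and N2. C5 is now an imine carbon, bearing the amino group, one hydrogen and the double bond to N2.

B3LYP-D3(BJ)/def2-SVP for energies, geometries and harmonic frequencies alike, an ideal gas at 298.15 K and 1 atm; in this class one molecule passes through the saddle point, and barriers count from the minimum at the reactant end of the path. From electronic to Gibbs free energy a barrier adds three changes: zero-point energy, thermal enthalpy, and entropy times minus the temperature. In free energy the barrier of this step reads 53.7 kcal/mol, in electronic energy 56.3 kcal/mol: they differ by the correction, -2.6 kcal/mol. Over 46 counted steps of the class: a median correction of -3.7 kcal/mol, -4.7 kcal/mol to -2.5 kcal/mol for four in five; this step's correction lies inside that range. The rule to carry over: electronic barrier less 3.7 kcal/mol gives the barrier in free energy, within 1.2 kcal/mol for at least four in five counted steps. Applied here the rule yields 52.6 kcal/mol, the calculation 53.7 kcal/mol; that leaves 1.1 kcal/mol, which is inside the margin.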